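Let us begin with what the forecaster had. It could see no number of the calculation at all, no energy and no length. What it could see were the structures, the bonds that change, the level and the medium. Here is the reaction as drawn: `C[C:1](O)(/[CH:6]=[CH:4]\[CH2:2]N)[CH3:9]>>C/[C:1](O)=[CH:6]/[CH:4]=[CH:2]\N.[CH4:9]`.

Read it along the chain. C1 carries a hydroxyl group and two methyl groups, and C9 is one of those methyls. C1 is joined to C6, C6 is double-bonded to C4, and C4 is joined to C2, which bears the amino group and H2. What has to happen? C2-H2 breaks, C1-C9 breaks, and C9-H2 forms, so C9 departs as methane. C1-C6 rises to a double bond, C2-C4 rises to a double bond, and C6-C4 drops to a single bond. Count the reacting atoms and you get a ring of six.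

How hard should that be? The forecaster reasoned that a strong carbon-carbon sigma bond must break. It judged a methyl carbon to be a poor acceptor of hydrogen. The forecaster expected the amino group and the hydroxyl group to help somewhat, yet it reasoned that losing an alkane should be among the hardest cases of this family. The forecaster thought the step would be uphill and dominated by the carbon-carbon cleavage, so the transition state should lie late. The forecaster pictured C1-C9 well stretched and C9-H2 fairly developed at that point. It guessed a length for each, along with a figure for the barrier.

Now the calculation, and the conventions come straight away: the level is M06-2X/def2-TZVP//B3LYP-D3(BJ)/def2-SVP in the gas phase and the energies are given in electronic energy, unless something else is named; a barrier is counted from the minimum at the reactant end of the path. How high is the climb? For this step the calculation gives a barrier in electronic energy above the minimum at the reactant end of the path at M06-2X/def2-TZVP//B3LYP-D3(BJ)/def2-SVP in the gas phase that comes to 85.2 kcal/mol. The blind forecast of 61.0 kcal/mol for the barrier in electronic energy above the minimum at the reactant end of the path at M06-2X/def2-TZVP//B3LYP-D3(BJ)/def2-SVP in the gas phase lies 24.2 kcal/mol under the calculated value. The step as a whole comes with a reaction energy in electronic energy between the minima at the two ends of the path at M06-2X/def2-TZVP//B3LYP-D3(BJ)/def2-SVP in the gas phase that comes to 5.2 kcal/mol.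

What sort of saddle point stands at the top? It has a single imaginary frequency of 1174i cm-1, and the path has a single stage. What moves in that mode? C9-H2 makes up 53% of the stretching of the three forming and breaking bonds in the imaginary mode, C2-H2 makes up 46% of the stretching of the three forming and breaking bonds in the imaginary mode, and C1-C9 makes up 2% of the stretching of the three forming and breaking bonds in the imaginary mode.

Turn to the lengths, with the bond that breaks away from C1. The optimised structures have C1-C9 at 1.54 Å at the reactant end of the path and C1-C9 at 2.40 Å at the transition state. The forecast of 2.20 Å for C1-C9 is 0.20 Å shorter than the calculated value. For the bond that forms, the calculation sets C9-H2 at 1.10 Å at the product end of the path beside C9-H2 at 1.54 Å at the transition state. The forecast of 1.40 Å for C9-H2 is 0.14 Å shorter than the calculated value. And where does H2 stand on the side of C2? Here you find C2-H2 at 1.10 Å at the reactant end of the path and C2-H2 at 1.28 Å at the transition state. C9-H2 at the transition state, 1.54 Å, is longer than C2-H2, 1.28 Å.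

How far has each bond come? Charges are IAO charges and bond orders are Wiberg bond orders in the IAO basis, at B3LYP-D3(BJ)/def2-SVP. The saddle point carries a bond order of 0.35 for C9-H2 at the transition state, a bond order of 0.57 for C2-H2 and a bond order of 0.38 for C1-C9. Along the carbon chain you read a bond order of 1.21 for C2-C4, a bond order of 1.55 for C6-C4 and a bond order of 1.32 for C1-C6.

And the charges on the atoms in motion? The methyl carbon appears as C9 with a charge of -0.39 e at the reactant end of the path and C9 with a charge of -0.53 e at the transition state. The migrating atom appears as H2 with a charge of 0.13 e at the reactant end of the path and H2 with a charge of 0.15 e at the transition state.

Put the bond orders on a scale from start to finish. C9-H2 has made 36% of its change in bond order, while C2-H2 has made 39% of its change in bond order. C1-C9 has made 61% of its change in bond order, and the three forming and breaking bonds have made 46% of their change in bond order on average. The calculation also has a synchronicity of 0.83 at the transition state. The blind forecast that the transition state would be late does not hold: the transition state is central.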